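`CC(=O)[N-:7][N+:1](C)=[CH2:6].FC(F)(F)OC[C:8]#[CH:5]`

Take the two molecules as drawn, and start with what sits on the reacting atoms: an acetyl group on N7 and a methyl group on N1 in the one; a hydrogen on C5 and, on C8, a methylene linked through oxygen to a trifluoromethyl group in the other: `CC(=O)[N-:7][N+:1](C)=[CH2:6].FC(F)(F)OC[C:8]#[CH:5]>>CC(=O)[N:7]1[N:1](C)[CH2:6][CH:5]=[C:8]1COC(F)(F)F`. The step drawn here, read from left to right, is a 1,3-dipolar cycloaddition of an azomethine imine to an alkyne.

What does the left-hand molecule offer you? It has a chain of three atoms: N7, N1 and C6. N7 carries the formal negative charge and is bonded to the acetyl carbon and to N1. N1 carries the formal positive charge and holds a double bond to C6, and C6 is a methylene end with two hydrogens. And the right-hand molecule? Its reacting atoms are C5 and C8, the two ends of a carbon-carbon triple bond.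

Now pair the ends off by their labels: N7 with C8, and C6 with C5. Which bonds must form? Two of them, C6-C5 at one end of the chain and N7-C8 at the other. What happens to the bonds already there? C6-N1 drops to a single bond, and C5-C8 drops to a double bond. What is new in the product? A five-membered ring, with three atoms from the left-hand molecule and two from the right-hand one, and no formal charge on any atom. C8 now bears N7 beside its side chain, and C5 bears C6 beside its hydrogen.

In the steps of this class two molecules meet at the saddle point; either barrier is a height above the separated molecules; energies, harmonic frequencies and geometries are from B3LYP-D3(BJ)/def2-SVP, each gas ideal, 1 atm, 298.15 K. From electronic to Gibbs free energy a barrier adds three changes: zero-point energy, thermal enthalpy, and entropy times minus the temperature. This step has an electronic barrier of 4.3 kcal/mol; in free energy it stands at 19.1 kcal/mol: a correction of +14.8 kcal/mol. +14.1 kcal/mol is the entropy term by itself: where two molecules moved and turned freely, one unit does so at the saddle point, and the rest has become vibration. The median of the corrections over 392 counted steps of this class is +13.9 kcal/mol; between +12.7 kcal/mol and +15.4 kcal/mol lie four of five; the step told here lies inside that range. Expect a further step's barrier in free energy to be its electronic barrier plus 13.9 kcal/mol, with a margin of 1.5 kcal/mol, as in at least four of five counted steps of the class. Applied here the rule yields 18.2 kcal/mol, the calculation 19.1 kcal/mol; that leaves 0.9 kcal/mol, which is inside the margin.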